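Both molecules, `C[C:5]1=[CH:6][C:4](=O)[C@H:1]1c1ccco1` and `C[C:5]1=[CH:6][C:4](=O)[C@@H:1]1CC(C)C`, are drawn as a ring of four carbons. C4 carries the carbonyl oxygen, C5 a methyl group and C6 a single hydrogen, while C1 is saturated. Each ring opens in the same way, as in the 2-furyl member: `C[C:5]1=[CH:6][C:4](=O)[C@H:1]1c1ccco1>>C/[C:5]([CH:6]=[C:4]=O)=[CH:1]\c1ccco1`. C4-C1 breaks, C4-C6 rises to a double bond, C5-C1 rises to a double bond, and C6-C5 drops to a single bond. The one change sits on C1, an atom that loses a bond: a 2-furyl group in one member, an isobutyl group in the other.

What might a group on that atom do to the opening? The forecaster reasoned that C1 would turn trigonal along the path. It expected the 2-furyl group to overlap with the emerging orbital at C1 and to stabilise the transition state directly. The forecaster argued that the isobutyl group would offer only weak donation. The forecaster reasoned that the stabilisation would appear along the path and not at the start. It thought this difference would give the 2-furyl member the lower barrier. It also guessed a size for the gap between the two barriers.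

Energies are given in electronic energy at ωB97M-V/def2-TZVP//B3LYP-D3(BJ)/def2-SVP in the gas phase, unless something else is named, and a barrier is counted from the minimum at the reactant end of the path. The blind forecast that the 2-furyl member would have the lower barrier holds: the barrier in electronic energy above the minimum at the reactant end of the path at ωB97M-V/def2-TZVP//B3LYP-D3(BJ)/def2-SVP in the gas phase for the 2-furyl member, 24.1 kcal/mol, is lower than that for the isobutyl member, 27.3 kcal/mol. For the size of the gap, the blind forecast of 3.0 kcal/mol for the gap by which the 2-furyl member would lie below the other, both barriers taken in electronic energy above the minimum at the reactant end of the path at ωB97M-V/def2-TZVP//B3LYP-D3(BJ)/def2-SVP in the gas phase, came out 0.2 kcal/mol too small, which counts as a hit. From one member to the other, the barrier in electronic energy above the minimum at the reactant end of the path at ωB97M-V/def2-TZVP//B3LYP-D3(BJ)/def2-SVP in the gas phase of the isobutyl member lies 3.2 kcal/mol above that of the 2-furyl member.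

Where do the two saddle points stand between their ends? By bond order is meant the Wiberg bond order in the IAO basis, by charge the IAO charge, at B3LYP-D3(BJ)/def2-SVP. The transition state is central in both members.

How long is the breaking bond at each saddle point? The 2-furyl member has C4-C1 measuring 2.12 Å at the transition state of the 2-furyl member, and the isobutyl member has C4-C1 measuring 2.09 Å at the transition state of the isobutyl member.

What charge sits on the two ends of that bond? At the carbonyl end, the charge on C4 at the transition state of the 2-furyl member, 0.39 e, and that at the transition state of the isobutyl member, 0.38 e, are about the same. At the other end, which bears the changed group, the charge on C1 at the transition state of the isobutyl member, -0.22 e, is more positive than that at the transition state of the 2-furyl member, -0.25 e.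

Where does each step end? The open chain lies at the far end of each path, and the reaction energy in electronic energy between the minima at the two ends of the path at ωB97M-V/def2-TZVP//B3LYP-D3(BJ)/def2-SVP in the gas phase for the isobutyl member, 1.3 kcal/mol, is higher than that for the 2-furyl member, 0.2 kcal/mol.

One pair of barriers remains, from the method that gave the geometries. The 2-furyl member has a 19.1 kcal/mol barrier in electronic energy above the minimum at the reactant end of the path at B3LYP-D3(BJ)/def2-SVP in the gas phase for the 2-furyl member. The isobutyl member has a 24.5 kcal/mol barrier in electronic energy above the minimum at the reactant end of the path at B3LYP-D3(BJ)/def2-SVP in the gas phase for the isobutyl member.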